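In the reaction `N#C[C:7]1=[C:3](c2c(F)c(F)c(F)c(F)c2F)[C@@H:6]2O[C@H:8]1[CH:5]=[CH:1]2>>N#C[C:7]#[C:3]c1c(F)c(F)c(F)c(F)c1F.o1[cH:6][cH:1][cH:5][cH:8]1`, C7 bears a cyano group and C3 a pentafluorophenyl group, a benzene ring with five fluorine atoms. C6 and C8 each bear one hydrogen and the bridging oxygen, and C1 and C5 each bear one hydrogen.

The step drawn here, read from left to right, is a retro-Diels-Alder loss of an alkyne from a 7-oxanorbornadiene to a furan.

What does the reactant look like as a whole? It is a bicycle built on a six-membered carbon ring of C3, C7, C8, C5, C1 and C6. That ring holds two carbon-carbon double bonds, C7-C3 and C1-C5, and the oxygen spans C6 and C8, the two bridgeheads. Each double bond thus closes a five-membered ring with the oxygen. No atom carries a formal charge on either side of the reaction.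

Which bonds are lost? C6-C3 breaks and C8-C7 breaks. These are the two carbon-carbon bonds that tie the substituted two-carbon unit to the bridgeheads. The two groups on that unit differ, so the two bonds differ as well: C6-C3 ends at the carbon with the pentafluorophenyl group, and C8-C7 ends at the carbon with the cyano group. Both carbon-oxygen bonds stay in place.

What is new on the right? One molecule has become two. C7-C3 rises to a triple bond, between the cyano group on C7 and the pentafluorophenyl group on C3. In the other product, a five-membered ring of the oxygen with C6, C1, C5 and C8, C6-C1 and C5-C8 rise to double bonds and C1-C5 drops to a single bond.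

Counted from the reactant at its lowest located minimum: electronic energies, gas phase, geometries from B3LYP-D3(BJ)/def2-SVP throughout.

Between B3LYP/def2-SVP and B3LYP-D3(BJ)/def2-SVP this step's barrier moves by +0.5 kcal/mol: from 30.8 kcal/mol to 31.3 kcal/mol.

Over 153 steps of the class, computed alike, that change has a median of -0.1 kcal/mol; its middle eight tenths run from -0.5 kcal/mol to +0.7 kcal/mol: this step lies inside that span.

The class's median move, -0.1 kcal/mol, is small: what counts on a next step of this class computed alike is the allowance: the barrier at B3LYP/def2-SVP with the median added came within 0.8 kcal/mol of the barrier at B3LYP-D3(BJ)/def2-SVP in eight of ten or more of these steps.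

Held against this step: the sum, 30.7 kcal/mol, lies 0.6 kcal/mol from the barrier at B3LYP-D3(BJ)/def2-SVP, 31.3 kcal/mol: inside the allowance. With the geometries unchanged, a better level, ωB97M-V/def2-TZVP, gives this step a barrier of 38.8 kcal/mol.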